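Exam question: for the step `C1CC1[N+:6](=[CH2:1])[O-:7].C[C:8]#[C:2]c1ccoc1>>C[C:8]1=[C:2](c2ccoc2)[O:7][N:6](C2CC2)[CH2:1]1`, follow the path from the reactant end towards the product end, and state where the transition state lies and how high the barrier stands.

As drawn, from left to right, this step is a 1,3-dipolar cycloaddition of a nitrone to an alkyne.

At the reactant end stands the nitrone `C1CC1[N+:6](=[CH2:1])[O-:7]`. Its methylene carbon C1 is double-bonded to N6, and N6 also carries O7 and the cyclopropyl group. Its partner is the alkyne `C[C:8]#[C:2]c1ccoc1`, in which C8 and C2 are the two carbons of the triple bond. C8 bears the methyl group, and C2 bears the furan ring.

The structures show what has to happen. Two bonds must form, C1-C8 and O7-C2. In the product `C[C:8]1=[C:2](c2ccoc2)[O:7][N:6](C2CC2)[CH2:1]1`, going round the new ring one meets C1, N6, O7, C2 and C8. C1-N6 drops to a single bond there, and C8-C2 is drawn as a double bond. C8 keeps its methyl group, C2 keeps its furan ring, and N6 keeps its cyclopropyl group. The furan ring and the cyclopropyl group are drawn alike on both sides of the arrow.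

Numbers are needed from here on. Unless something else is named, an energy here is an electronic energy at B3LYP-D3(BJ)/def2-SVP in the gas phase and a barrier is counted from the complex of the two partners. The charges are IAO charges and the bond orders are of Wiberg's kind, in the IAO basis.

On the path, the atoms to watch are C1 with C8 and O7 with C2. For these two pairs, once 25% of the stretch of the path in which the bonds change lies behind, the electronic energy at B3LYP-D3(BJ)/def2-SVP in the gas phase has come to 15.7 kcal/mol above the complex of the two partners; C1-C8 measures 2.35 Å (bond order 0.18), O7-C2 measures 2.35 Å (0.14).

Where does the transition state lie? The transition state is reached at 40% of the stretch of the path in which the bonds change.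

How high does the path stand at that saddle point? The calculation gives an 18.2 kcal/mol barrier above the complex of the two partners, in electronic energy at B3LYP-D3(BJ)/def2-SVP in the gas phase. Beside it stands a 21.0 kcal/mol barrier above the complex of the two partners, in electronic energy at ωB97M-V/def2-TZVP//B3LYP-D3(BJ)/def2-SVP in the gas phase.

Is this transition state early or late? At the transition state the two forming bonds stand, on average, at 33% of their change in bond order; under 40% counts as early and over 60% as late, so it is early; the per cent of the stretch measures something else, the place on the way.

The path has a single stage.

Further on, the two pairs to look at are again C1 with C8 and O7 with C2, the atoms that carry the new bonds of the ring. For them, once 99% of the stretch of the path in which the bonds change lies behind, the electronic energy at B3LYP-D3(BJ)/def2-SVP in the gas phase has come to 23.4 kcal/mol below the complex of the two partners; C1-C8 measures 1.53 Å (bond order 0.97), O7-C2 measures 1.48 Å (0.93).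

The path goes on beyond the point at 99% of that stretch: the energy there is still 12.6 kcal/mol above the minimum at the product end of the path. The computed step has a reaction energy of -36.0 kcal/mol between the minima at the two ends of the path, in electronic energy at B3LYP-D3(BJ)/def2-SVP in the gas phase.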